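The bonds that have to be made in `COC[N:4]=[N+:2]=[N-:7].FC(F)(F)C[C:5]#[CH:9]>>COC[n:4]1[n:2][n:7][cH:9][c:5]1CC(F)(F)F` are N4-C5 and N7-C9, and no bond is drawn as broken. The step drawn here, read from left to right, is a 1,3-dipolar cycloaddition of an azide to an alkyne. On the left stands methoxymethyl azide, `COC[N:4]=[N+:2]=[N-:7]`, a chain of three nitrogens: N4 carries the methylene of the methoxymethyl group, N2 bears the formal positive charge and N7 the formal negative charge. Beside it stands a terminal alkyne, `[CH:9]#[C:5]CC(F)(F)F`, in which C9 carries a hydrogen and C5 carries a methylene joined to the trifluoromethyl group. On the right stands one neutral molecule, a triazole, `COC[n:4]1[n:2][n:7][cH:9][c:5]1CC(F)(F)F`, whose five-membered ring is made up of N4, N2, N7, C9 and C5. The new bond N4-C5 joins the azide nitrogen that bears the methoxymethyl group to the alkyne carbon that bears the trifluoroethyl side chain. The new bond N7-C9 joins the nitrogen with the formal negative charge to the alkyne carbon that bears the hydrogen. C5-C9, a triple bond in the alkyne, is a ring bond in the product. The two substituents stand on neighbouring ring atoms, N4 and C5. Both levels are run on one set of geometries, from B3LYP-D3(BJ)/def2-SVP; a reaction energy is the difference between the separate, relaxed molecules of the two sides; all energies are electronic energies in the gas phase. For this step the calculation gives a reaction energy of -77.4 kcal/mol at B3LYP-D3(BJ)/def2-SVP and of -67.9 kcal/mol at B3LYP-D3(BJ)/def2-TZVP, a shift of +9.5 kcal/mol. Over 427 counted steps of this class, the same change of level shifts the reaction energy by +8.2 kcal/mol in the median, by +7.1 kcal/mol to +9.3 kcal/mol in eight of ten; among those counted, this step lies over that span. As to a further step of the class, the estimate of the reaction energy at B3LYP-D3(BJ)/def2-TZVP is the value at B3LYP-D3(BJ)/def2-SVP plus 8.2 kcal/mol, allowing 1.1 kcal/mol, as far as that span reaches from the median; it is the shift's spread that the margin measures: how near either level comes to the true value is another matter. For this step the rule yields -77.4 kcal/mol plus 8.2 kcal/mol, that is -69.2 kcal/mol, against -67.9 kcal/mol at B3LYP-D3(BJ)/def2-TZVP; the two values lie 1.3 kcal/mol apart, outside the margin.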